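Let us begin with what both paths share. On the board we have two molecules, `C/[C:6](C1CC1)=[S+:5]\[O-:8]` and `c1coc([C:7]#[CH:4])n1`. In the sulfur molecule, C6 carries a methyl group and a cyclopropyl group and is doubly bonded to S5, and S5 in turn carries O8, with a formal plus on sulfur and a formal minus on oxygen. In the alkyne, C7 bears the oxazole ring and C4 bears one hydrogen, and a triple bond joins the two carbons. The chain C6, S5, O8 has two ends, the alkyne has two carbons, and each end can reach for one of them. Whichever way they pair up, two bonds form and a ring of five atoms closes, made of C6, S5, O8 and both alkyne carbons. In either case C7-C4 drops to a double bond and C6-S5 drops to a single bond.

The fork lies in the pairing. On the substituted carbon at carbon path, C6 meets C7, the alkyne carbon with the oxazole ring, and O8 meets C4. The new bonds are C6-C7 and O8-C4, and the product is `C[C@@:6]1(C2CC2)[S:5][O:8][CH:4]=[C:7]1c1ncco1`. On the substituted carbon at oxygen path the partners swap. The new bonds are C6-C4 and O8-C7, and the product is `C[C@:6]1(C2CC2)[S:5][O:8][C:7](c2ncco2)=[CH:4]1`.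

Let us write down what is open. How close have the reacting atoms come at each transition state? How high is each barrier, counted from the same two molecules? Which of the new bonds has come further on each path? And how do the two products compare?

We take the two approaches in turn. On each, the reacting atoms form a ring of five atoms, and the optimised structure has C6-C7 at 2.59 Å and O8-C4 at 1.82 Å at the transition state of the substituted carbon at carbon path. The swapped pairing comes to C6-C4 at 2.09 Å and O8-C7 at 2.34 Å at the transition state of the substituted carbon at oxygen path.

Now we turn to the heights of these two saddle points. For all that comes next, barriers are counted from the separated molecules; unless something else is named they are given in electronic energy, in the gas phase, at ωB97M-V/def2-TZVP//B3LYP-D3(BJ)/def2-SVP. Placing the two paths side by side on the board, from the substituted carbon at carbon path to the substituted carbon at oxygen path the barrier in electronic energy above the separated molecules at ωB97M-V/def2-TZVP//B3LYP-D3(BJ)/def2-SVP in the gas phase goes up by 3.4 kcal/mol, from 19.5 kcal/mol to 22.9 kcal/mol. In the calculation, the substituted carbon at carbon path is favoured over the substituted carbon at oxygen path, of the paths computed.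

What sets the two saddle points apart? To say how far a bond has come we need a yardstick, and here bond orders are Wiberg bond orders in the IAO basis, at B3LYP-D3(BJ)/def2-SVP. Where do the two saddle points stand along their paths? The transition state is early in both paths. Next we look at each pair of new bonds as a pair, and the two paths are about the same in the mean share of their change in bond order that the two forming bonds have made and the synchronicity, all at the transition state.

What differs is the bond that has come further within each pair. Let us take the pairs one at a time. O8-C4 is further along than C6-C7 at the transition state of the substituted carbon at carbon path, and at the transition state of the substituted carbon at oxygen path, C6-C4 is further along than O8-C7.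

Then we come to the far side of the two saddle points. Both products hold the same ring atoms in a different sequence, with C7 and its oxazole ring bonded to C6 in one and to O8 in the other. How do the two products stand against the starting molecules? In the calculation, the reaction energy in electronic energy between the separate, relaxed molecules of the two sides at ωB97M-V/def2-TZVP//B3LYP-D3(BJ)/def2-SVP in the gas phase on the substituted carbon at oxygen path, -51.5 kcal/mol, is higher than that on the substituted carbon at carbon path, -55.7 kcal/mol.

We close with the pair of barriers from the level that gave the geometries: the barrier in electronic energy above the separated molecules at B3LYP-D3(BJ)/def2-SVP in the gas phase on the substituted carbon at oxygen path, 12.8 kcal/mol, is higher than that on the substituted carbon at carbon path, 7.7 kcal/mol.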